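As drawn, the diene `N#C[c:4]1[cH:1][cH:7]o[cH:3]1` is a five-membered ring holding one oxygen, and the cyano group sits on C4. The two carbons next to the ring oxygen are C3 and C7; C3 is joined to the cyano-bearing C4, while C7 is joined to the unsubstituted C1. The partner `[CH2:9]=[CH:5]C=O` carries its aldehyde group on C5, and C9 is the free methylene end. In the product `N#C[C:4]1=[CH:1][C@H:7]2O[C@@H:3]1[CH2:9][C@@H:5]2C=O` the substituted alkene carbon is bonded to C7 and the methylene end to C3: C7-C5 forms and C3-C9 forms. Within the former diene, C1-C4 rises to a double bond, whereas C3-C4 and C1-C7 drop to single bonds, as does the partner's C5-C9. The oxygen is left as a bridge between C3 and C7.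

At the saddle point the reacting atoms form a ring of six atoms, in the exo arrangement with the aldehyde partner s-cis. This structure and the minima on both sides were optimised at B3LYP-D3(BJ)/def2-SVP; every other level enters as a single point on those geometries. How high is the barrier at the geometry's own level, and what does each of the other levels give for it? On conventions, what follows is electronic energy at B3LYP-D3(BJ)/def2-SVP in the gas phase wherever nothing else is named, with each barrier counted from the separated molecules.

The optimisation level itself yields a barrier of 14.4 kcal/mol in electronic energy above the separated molecules at B3LYP-D3(BJ)/def2-SVP in the gas phase. The first single point returns a barrier of 22.1 kcal/mol in electronic energy above the separated molecules at B3LYP/def2-SVP//B3LYP-D3(BJ)/def2-SVP in the gas phase. With the other basis set the calculation finds a barrier of 13.6 kcal/mol in electronic energy above the separated molecules at B3LYP-D3(BJ)/6-31G(d)//B3LYP-D3(BJ)/def2-SVP in the gas phase. Next stands a barrier of 10.9 kcal/mol in electronic energy above the separated molecules at PBE0-D3(BJ)/def2-SVP//B3LYP-D3(BJ)/def2-SVP in the gas phase. Of the two remaining levels, one has a barrier of 19.3 kcal/mol in electronic energy above the separated molecules at M06-2X/def2-TZVP//B3LYP-D3(BJ)/def2-SVP in the gas phase, and the other has a barrier of 19.9 kcal/mol in electronic energy above the separated molecules at ωB97M-V/def2-TZVP//B3LYP-D3(BJ)/def2-SVP in the gas phase.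

The reaction energies are taken in the same sequence. The starting value is a reaction energy in electronic energy between the separate, relaxed molecules of the two sides at B3LYP-D3(BJ)/def2-SVP in the gas phase that comes to -8.6 kcal/mol. The single points supply a reaction energy in electronic energy between the separate, relaxed molecules of the two sides at B3LYP/def2-SVP//B3LYP-D3(BJ)/def2-SVP in the gas phase that comes to -1.5 kcal/mol, and then a reaction energy in electronic energy between the separate, relaxed molecules of the two sides at B3LYP-D3(BJ)/6-31G(d)//B3LYP-D3(BJ)/def2-SVP in the gas phase that comes to -10.4 kcal/mol. After these comes a reaction energy in electronic energy between the separate, relaxed molecules of the two sides at PBE0-D3(BJ)/def2-SVP//B3LYP-D3(BJ)/def2-SVP in the gas phase that comes to -18.0 kcal/mol. The series closes with a reaction energy in electronic energy between the separate, relaxed molecules of the two sides at M06-2X/def2-TZVP//B3LYP-D3(BJ)/def2-SVP in the gas phase that comes to -9.2 kcal/mol and a reaction energy in electronic energy between the separate, relaxed molecules of the two sides at ωB97M-V/def2-TZVP//B3LYP-D3(BJ)/def2-SVP in the gas phase that comes to -12.4 kcal/mol.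

What remains is the shift of each barrier against the geometry's own level. Going from B3LYP-D3(BJ)/def2-SVP to B3LYP/def2-SVP//B3LYP-D3(BJ)/def2-SVP, in electronic energy in the gas phase, raises the barrier, counted from the separated molecules, by 7.7 kcal/mol. Going from B3LYP-D3(BJ)/def2-SVP to B3LYP-D3(BJ)/6-31G(d)//B3LYP-D3(BJ)/def2-SVP, in electronic energy in the gas phase, moves the barrier, counted from the separated molecules, by 0.8 kcal/mol, which counts as about the same. Going from B3LYP-D3(BJ)/def2-SVP to PBE0-D3(BJ)/def2-SVP//B3LYP-D3(BJ)/def2-SVP, in electronic energy in the gas phase, lowers the barrier, counted from the separated molecules, by 3.5 kcal/mol. Going from B3LYP-D3(BJ)/def2-SVP to M06-2X/def2-TZVP//B3LYP-D3(BJ)/def2-SVP, in electronic energy in the gas phase, raises the barrier, counted from the separated molecules, by 5.0 kcal/mol. Going from B3LYP-D3(BJ)/def2-SVP to ωB97M-V/def2-TZVP//B3LYP-D3(BJ)/def2-SVP, in electronic energy in the gas phase, raises the barrier, counted from the separated molecules, by 5.5 kcal/mol.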